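`c1ccc([C:9]([CH:8]=[C:1]=[O:4])=[O:2])cc1.CC(=O)OC[CH:5]=[O:6]`

Notes to self on this one. A phenyl group sits on C9, which also carries the ketone oxygen O2 and is joined to C8. C8 has one hydrogen and leads on to the ketene carbon C1, which bears O4. In the other molecule, C5 is an aldehyde carbon that carries O6 and an acetoxymethyl group.

The step as drawn: `c1ccc([C:9]([CH:8]=[C:1]=[O:4])=[O:2])cc1.CC(=O)OC[CH:5]=[O:6]>>CC(=O)OC[C@@H:5]1[O:2][C:9](c2ccccc2)=[CH:8][C:1](=[O:4])[O:6]1`

The step drawn here, read from left to right, is a [4+2] cycloaddition of an alpha-oxoketene with a carbonyl compound to a 1,3-dioxin-4-one.

Two new bonds form, O2-C5 and C1-O6. C9-C8 rises to a double bond. O2-C9 drops to a single bond, C8-C1 drops to a single bond, and C5-O6 drops to a single bond. The drawn product has a six-membered ring, with the phenyl group still on it.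

What would one expect from the structures alone? The forecaster judged C1 to be strongly electrophilic, and it expected the lone pair on O6 to reach toward C1 well before anything happened at the other end. It thought O2 only weakly nucleophilic and C5 only modestly electrophilic. So C1-O6 should run clearly ahead of O2-C5 on a single concerted path. The forecaster assumed that ring closure would need no barrier once the first bond was set, so no separate zwitterion should appear. The leading bond would come from a nucleophile attacking an activated ketene, and the reaction should be strongly exothermic. The transition state should therefore lie early, and the barrier above the complex should be low.

Now for the calculation: what follows is electronic energy at B3LYP-D3(BJ)/def2-SVP in the gas phase wherever nothing else is named, with each barrier counted from the complex of the two partners. By bond order is meant the Wiberg bond order in the IAO basis, by charge the IAO charge.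

The two contacts to watch are O2-C5 and C1-O6: at 3% of the stretch of the path in which the bonds change the electronic energy at B3LYP-D3(BJ)/def2-SVP in the gas phase is 4.4 kcal/mol above the complex of the two partners, with O2-C5 at 2.41 Å (bond order 0.06), C1-O6 at 2.41 Å (0.06).

Where does the transition state lie? The transition state lies at 42% of the stretch of the path in which the bonds change. The blind forecast that the transition state would be early holds: judged by how far the bond changes have come, the transition state is early.

The climb to it comes to a barrier of 6.2 kcal/mol in electronic energy above the complex of the two partners at B3LYP-D3(BJ)/def2-SVP in the gas phase. A second figure for the climb is a barrier of 10.5 kcal/mol in electronic energy above the complex of the two partners at ωB97M-V/def2-TZVP//B3LYP-D3(BJ)/def2-SVP in the gas phase. On the height: the blind forecast of 12.0 kcal/mol for the barrier in electronic energy above the complex of the two partners at B3LYP-D3(BJ)/def2-SVP in the gas phase lies 5.8 kcal/mol over the calculated value. For the shape of the path, the blind forecast that the path would run in one stage holds: the path runs in one stage.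

Do C1-O6 and O2-C5 change together or one after the other? At the transition state, C1-O6 and O2-C5 are about equally far along. Along the path, C1-O6 reaches half of its change at 64% of the stretch of the path in which the bonds change, and O2-C5 reaches half of its change at 67% of that stretch. The two bonds thus form more nearly in step than the forecaster expected. As for the sequence, the blind forecast that C1-O6 would change before O2-C5 along the path stays open: the calculation does not settle it.

Back to O2-C5 and C1-O6: at 96% of the stretch of the path in which the bonds change the electronic energy at B3LYP-D3(BJ)/def2-SVP in the gas phase is 16.2 kcal/mol below the complex of the two partners, with O2-C5 at 1.53 Å (bond order 0.83), C1-O6 at 1.44 Å (0.89).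

At 96% of that stretch the path is not yet at its end: the energy there lies 6.6 kcal/mol above the minimum at the product end of the path. The step carries a -22.8 kcal/mol reaction energy in electronic energy between the minima at the two ends of the path at B3LYP-D3(BJ)/def2-SVP in the gas phase.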